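`C=C(O)[NH:6][CH:7](C)[OH:2]`

Three bonds have to change as drawn: C7-H7 breaks, C7-O2 breaks, and O2-H7 forms. Start from `C=C(O)[NH:6][CH:7](C)[OH:2]`. C7 carries a methyl group, the hydrogen H7, the hydroxyl oxygen O2 and the nitrogen N6. Both the hydrogen and the hydroxyl group that leave sit on this one carbon, so the water molecule `[OH2:2]` is cut out of a single centre. What stays is `C=C(O)/[NH+:6]=[C-:7]/C`, drawn with a positive formal charge on N6, a negative one on C7, and a double bond between them where the starting material has a single bond. C7 keeps only its methyl group and N6 as neighbours.

At the saddle point the reacting atoms form a ring of three atoms: C7, O2 and H7. The hydrogen passes from the carbon to the oxygen next to it while that oxygen lets go of the same carbon.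

As a synthetic chemist I ask two things of such a step. How high is the climb to this three-membered arrangement? And how much does the answer move when the same structures are handed to another method? The saddle point and the minima on both sides of it were optimised at B3LYP-D3(BJ)/def2-SVP; every other method only re-evaluates the energy on those structures.

A word on conventions: what follows is electronic energy at B3LYP-D3(BJ)/def2-SVP in the gas phase wherever nothing else is named, with each barrier counted from the minimum at the reactant end of the path.

For the climb out of the starting material, the calculation gives a barrier of 60.9 kcal/mol in electronic energy above the minimum at the reactant end of the path at B3LYP-D3(BJ)/def2-SVP in the gas phase. With the next method the calculation gives a barrier of 60.9 kcal/mol in electronic energy above the minimum at the reactant end of the path at B3LYP/def2-SVP//B3LYP-D3(BJ)/def2-SVP in the gas phase. Then comes a barrier of 66.4 kcal/mol in electronic energy above the minimum at the reactant end of the path at M06-2X/def2-TZVP//B3LYP-D3(BJ)/def2-SVP in the gas phase. The remaining method gives a barrier of 63.8 kcal/mol in electronic energy above the minimum at the reactant end of the path at ωB97M-V/def2-TZVP//B3LYP-D3(BJ)/def2-SVP in the gas phase.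

What does the step cost from one end of the path to the other? At the level of the geometries the calculation gives a reaction energy of 42.7 kcal/mol in electronic energy between the minima at the two ends of the path at B3LYP-D3(BJ)/def2-SVP in the gas phase. The next method gives a reaction energy of 41.8 kcal/mol in electronic energy between the minima at the two ends of the path at B3LYP/def2-SVP//B3LYP-D3(BJ)/def2-SVP in the gas phase. After that the calculation gives a reaction energy of 44.9 kcal/mol in electronic energy between the minima at the two ends of the path at M06-2X/def2-TZVP//B3LYP-D3(BJ)/def2-SVP in the gas phase, and finally a reaction energy of 43.1 kcal/mol in electronic energy between the minima at the two ends of the path at ωB97M-V/def2-TZVP//B3LYP-D3(BJ)/def2-SVP in the gas phase.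

Now the shifts of the barrier, in the same order of methods. According to the calculation, going from B3LYP-D3(BJ)/def2-SVP to B3LYP/def2-SVP//B3LYP-D3(BJ)/def2-SVP, in electronic energy in the gas phase, moves the barrier, counted from the minimum at the reactant end of the path, by 0.0 kcal/mol, which counts as about the same. Next, going from B3LYP-D3(BJ)/def2-SVP to M06-2X/def2-TZVP//B3LYP-D3(BJ)/def2-SVP, in electronic energy in the gas phase, raises the barrier, counted from the minimum at the reactant end of the path, by 5.5 kcal/mol. Finally, going from B3LYP-D3(BJ)/def2-SVP to ωB97M-V/def2-TZVP//B3LYP-D3(BJ)/def2-SVP, in electronic energy in the gas phase, raises the barrier, counted from the minimum at the reactant end of the path, by 2.9 kcal/mol.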